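On the diazo side, `COC(=O)[C:7](C)=[N+:5]=[N-:1]`, the carbon C7 carries a methyl group and a methyl ester group, and it heads the chain C7, N5, N1, with a formal positive charge on N5 and a formal negative charge on the terminal N1. The other molecule, `[CH:9]1=[CH:3]C1`, is a three-membered carbon ring: C3 and C9 are joined by its double bond, each bears one hydrogen, and a methylene group completes the ring next to both.

The reaction as drawn is `COC(=O)[C:7](C)=[N+:5]=[N-:1].C1[CH:3]=[CH:9]1>>COC(=O)[C@@:7]1(C)[N:5]=[N:1][C@@H:9]2C[C@H:3]12`. On the right, C7 is bonded to C3 and N1 to C9, so the three atoms of the chain and the two ring carbons close a five-membered ring. That new ring shares C3 and C9 with the three-membered ring, which keeps its methylene group. Both new bonds run from the ends of the chain to the carbons of the former double bond, and the middle atom N5 takes on no new neighbour. In the product C7 bears the methyl group, the ester group, N5 and C3, and C9 bears N1, C3, the methylene carbon and its hydrogen. The formal charges of the left side stand nowhere on the right, and N5 and N1 are drawn doubly bonded on both sides. The ester group itself takes no part in the bond changes as drawn.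

At the saddle point the five reacting atoms form a ring, and the ester carbonyl group is s-trans to the reacting C7-N5 double bond. How high does this saddle point stand?

Each number in a solvent rests on single points at the gas-phase geometries, in electronic energy at B3LYP-D3(BJ)/def2-SVP, and is set against the gas phase; the barrier is counted from the complex of the two partners; up to 0.5 kcal/mol counts as about the same. For this addition the calculation gives a barrier of 12.6 kcal/mol in the gas phase. The conductor-like model raises the barrier by 0.3 kcal/mol in acetonitrile and raises it by 0.2 kcal/mol in toluene: both count as about the same as in the gas phase. SMD lowers the barrier by 0.2 kcal/mol in acetonitrile and leaves it unchanged to the tenth of a kcal/mol in toluene: both count as about the same as in the gas phase. For each solvent the two continuum models, the conductor-like one and SMD, give barriers within 0.5 kcal/mol of each other. The charges are IAO charges. The labelled atoms are the diazo carbon C7, the two nitrogens N5 and N1, and the ring carbons C3 and C9 of the drawn double bond: C7-C3 and N1-C9 form, and C7-N5 and C3-C9 each drop to a single bond. Signs aside, the labelled atoms bear 0.17 e less charge at the transition state than at the reactant end of the path. Take 100 steps computed alike whose labelled atoms bear over 0.10 e less charge, signs aside, at the transition state: acetonitrile in the conductor-like model lowers the barrier in 31 of them, leaves it about the same in 36 and raises it in 33; this step is among the 36 with about the same barrier; in SMD acetonitrile leaves this step's barrier about the same.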